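We begin at the reactant end of the path, before any bond has started to change, with the step as drawn: `O=[c:2]1[o:1][c:9](-c2ccc(C3CCCC3)o2)[n:4][s:6]1>>O=[C:2]=[O:1].c1cc([C:9]#[N+:4][S-:6])oc1C1CCCC1`. The step drawn here, read from left to right, is a loss of carbon dioxide from a 1,3,4-oxathiazol-2-one to a nitrile sulfide.

What is the reactant? It is `O=[c:2]1[o:1][c:9](-c2ccc(C3CCCC3)o2)[n:4][s:6]1`, a neutral molecule built on a five-membered ring. Walking round that ring from the carbonyl carbon, one meets C2, O1, C9, N4 and S6, and S6 is bonded back to C2. The ring thus holds two carbons, C2 and C9, and three heteroatoms, O1, N4 and S6.

Which groups sit on those ring atoms? C2 carries the carbonyl oxygen, outside the ring. C9 carries a furan ring, attached through a furan carbon next to the furan oxygen. The furan carbon on the other side of that oxygen carries a cyclopentyl group. N4 and S6 carry nothing beyond their two neighbours in the ring.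

What comes out at the other end? Two separate molecules stand there, `O=[C:2]=[O:1]` and `[S-:6][N+:4]#[C:9]c1ccc(C2CCCC2)o1`. Carbon dioxide consists of C2, O1 and the carbonyl oxygen. The nitrile sulfide consists of C9, N4 and S6, with the furan ring and its cyclopentyl group still attached at C9.

Which bonds must break to get there? Two bonds of the ring do: C9-O1 breaks, and S6-C2 breaks. Between them these two bonds cut the ring into a piece of two ring atoms, C2 and O1, and a piece of three, C9, N4 and S6. No atom acquires a new bonding partner anywhere in the step.

What becomes of the ring bonds that stay? C2-O1 rises to a double bond, and C2 ends up doubly bonded to both of its oxygens. C9-N4 rises to a triple bond in the drawn product. S6 ends up bonded to N4 alone, as the terminal atom of the chain running from the furan ring through C9 and N4. The nitrile sulfide is drawn with a positive formal charge on N4 and a negative formal charge on S6.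

Counted from the minimum at the reactant end of the path, the energies are electronic, at B3LYP-D3(BJ)/def2-SVP in the gas phase; how far a bond has come is measured by the share made of its change in Wiberg bond order from end to end of the path. 33.8 kcal/mol is the barrier, +8.0 kcal/mol the reaction energy. The saddle point has C9-O1 at 2.03 Å (bond order 0.27) and S6-C2 at 2.14 Å (bond order 0.56).

On the mean the two breaking bonds have come 60% of their way at the saddle point; the 144 steps of its class computed alike show a median of 62%, eight of ten between 61% and 62%: this step lies at the lower edge of that span, within a point of its end. Halved at the median of their reaction energies, +8.4 kcal/mol, these steps show a median of 62% at the saddle points of the less uphill half and of 62% in the other half: within a point of each other: in this class the two halves do not part; this step is of the less uphill half. Beside two other classes computed alike, from the most downhill on, each with its median reaction energy and the median of how far the bonds have come at its saddle points: 39 steps of the kind a gas-phase shift of a hydrogen from oxygen to silicon within the Lewis adduct of a silylene with a single water or alcohol molecule, the second half of the insertion into the O-H bond: -55.9 kcal/mol, 60%; 195 steps of the kind a rearrangement of an isocyanide to a nitrile: -19.3 kcal/mol, 61%; this step's own class, 144 steps: +8.4 kcal/mol, 62%.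

Of every 100 steps of this step's class 100 have the bond in C9-O1's place further along at the saddle point, 0 the one in S6-C2's place, and in 0 the two are level or no call can be made; in this step C9-O1 is the further along. Within one point of the median of this step's class: there lie eight of ten or more of its steps, and so much a next step of the class has to allow for. On the same geometries the more reliable ωB97M-V/def2-TZVP gives this step a barrier of 40.5 kcal/mol and a reaction energy of +17.6 kcal/mol. At ωB97M-V/def2-TZVP the median reaction energy for this step's class would be about +17 kcal/mol in place of +8.4 kcal/mol.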